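`C[Si](C)(C)O[C:4]1=[CH:5][C:1](=O)[CH2:7]1`

As a bench chemist I start with the drawing. The reactant is a four-membered carbon ring with a ketone in it and a trimethylsilyloxy group on it. C1 is the carbonyl carbon. C4 carries the trimethylsilyloxy group through its oxygen. C5 carries one hydrogen and shares the ring double bond with C4. C7 is the methylene carbon, and it joins C1 to C4, so the carbonyl carbon and the oxygen-bearing carbon both sit right next to it. The reaction as drawn is `C[Si](C)(C)O[C:4]1=[CH:5][C:1](=O)[CH2:7]1>>C[Si](C)(C)O[C:4]([CH:5]=[C:1]=O)=[CH2:7]`. As drawn, from left to right, this step is an electrocyclic ring opening of a cyclobutenone to a vinylketene.

Now compare the two sides atom by atom. C1-C7 breaks, and with that the ring is open. C1-C5 rises to a double bond, which leaves C1 with double bonds to both its oxygen and C5. C4-C7 rises to a double bond, and the methylene carbon becomes a methylene end on C4. C5-C4 drops to a single bond. The trimethylsilyloxy group stays on C4, with its carbon-oxygen and silicon-oxygen bonds drawn alike on both sides.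

Now for the numbers. The level is B3LYP-D3(BJ)/def2-SVP in the gas phase and the energies are given in electronic energy, unless something else is named; a barrier is counted from the minimum at the reactant end of the path. The charges are IAO charges and the bond orders are of Wiberg's kind, in the IAO basis. Along the path the bonds change in one stage.

Take the path from the ring end. Keep an eye on C1-C7, the bond between the carbonyl carbon and the methylene carbon. 28% into the stretch of the path in which the bonds change, the electronic energy at B3LYP-D3(BJ)/def2-SVP in the gas phase stands at 17.0 kcal/mol above the minimum at the reactant end of the path; C1-C7 is 1.89 Å long (bond order 0.70).

Where does C1-C7 reach the middle of its change? C1-C7 reaches half of its change at 50% of the stretch of the path in which the bonds change. Where does the transition state lie? The transition state lies at 55% of that stretch. How high is that saddle point? The calculation finds a barrier in electronic energy above the minimum at the reactant end of the path at B3LYP-D3(BJ)/def2-SVP in the gas phase that comes to 23.8 kcal/mol. Beside it stands a barrier in electronic energy above the minimum at the reactant end of the path at ωB97M-V/def2-TZVP//B3LYP-D3(BJ)/def2-SVP in the gas phase that comes to 26.8 kcal/mol. How far has the bond change come at that saddle point? Judged by how far the bond change has come at the transition state, 57% (under 40% early, over 60% late), the transition state is central; the per cent of the stretch says where it lies on the way, which is another measure.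

On the far side of the saddle point, C1-C7 is again the bond to look at. 76% into the stretch of the path in which the bonds change, the electronic energy at B3LYP-D3(BJ)/def2-SVP in the gas phase stands at 19.9 kcal/mol above the minimum at the reactant end of the path; C1-C7 is 2.32 Å long (bond order 0.21). The point at 76% of that stretch is not the path's end: its energy stands 15.8 kcal/mol above the minimum at the product end of the path. The step carries a 4.1 kcal/mol reaction energy in electronic energy between the minima at the two ends of the path at B3LYP-D3(BJ)/def2-SVP in the gas phase.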